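What stands on each side of `O=[c:1]1[o:5][c:4](-c2ccccc2Cl)[n:7][s:8]1>>O=[C:1]=[O:5].Clc1ccccc1[C:4]#[N+:7][S-:8]`, and which bonds separate the two sides?

C4-O5 and S8-C1 are the two bonds that break, and no new bond forms between atoms that were apart. As drawn, from left to right, this step is a loss of carbon dioxide from a 1,3,4-oxathiazol-2-one to a nitrile sulfide. The reactant is one five-membered ring carrying a chlorophenyl group. Its ring atoms, in order, are C1, O5, C4, N7 and S8, and S8 is bonded back to C1. C1 also carries a carbonyl oxygen outside the ring. C4 bears the chlorophenyl group, whose chlorine stands on the benzene carbon next to the point of attachment. The product side holds two separate molecules. One is carbon dioxide, built from C1, its carbonyl oxygen and O5; C1-O5, a ring bond in the reactant, is drawn double here. The other is the nitrile sulfide, an open chain with the chlorophenyl group on C4. In it, C4-N7, also a ring bond in the reactant, is drawn triple, and S8 stands at the end of the chain, bonded to N7 alone. This molecule has a formal positive charge on N7 and a formal negative charge on S8, charges that the reactant lacks.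

The geometries come from B3LYP-D3(BJ)/def2-SVP and stay the same at both levels; reaction energies are differences between the separate, relaxed molecules of the two sides; the comparison is of electronic energies in the gas phase. For this step the calculation gives a reaction energy of 10.4 kcal/mol at B3LYP-D3(BJ)/def2-SVP and of 17.9 kcal/mol at ωB97M-V/def2-TZVP: the reaction energy shifts by +7.5 kcal/mol. Over 261 counted steps of this class, the shift has a median of +7.5 kcal/mol, eight of ten from +6.1 kcal/mol to +9.0 kcal/mol; among those counted, this step lies inside that span. For a further step of this class, add 7.5 kcal/mol to the value at B3LYP-D3(BJ)/def2-SVP, and the result estimates that step's reaction energy at ωB97M-V/def2-TZVP, with a margin of 1.5 kcal/mol (how far that span reaches from its median); such a margin covers the move from one level to the other and says nothing of the error left at the second. Worked on this step, 10.4 kcal/mol plus 7.5 kcal/mol makes 17.9 kcal/mol: the value at ωB97M-V/def2-TZVP, to the tenth.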